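In the step `[Pd+:5](<-[OH:1][B-:4](O)([c:3]1sccc1)O)(<-[P:6](c1ccccc1)(c1ccccc1)c1ccccc1)[c:2]1nc(-c2ccccc2C(=O)NC[C@H]2CCCNC2)sc1>>[Pd:5]([c:3]1sccc1)(<-[P:6](c1ccccc1)(c1ccccc1)c1ccccc1)(<-[OH:1][B:4](O)O)[c:2]1csc(-c2c(cccc2)C(=O)NC[C@H]2CCCNC2)n1`, the bond Pd5-C3 is completed, and C3-B4 is lost. The step is an aryl transfer from boron to palladium (a transmetalation). Palladium Pd5 carries the thiazole ring through C2, and the arm on that ring runs through a benzene ring and an amide to a piperidine. The phosphine is triphenylphosphine, bound through P6. Boron B4 holds the thiophene ring through C3 beside its oxygens, and O1 among them also bonds to Pd5. The drawing leaves it out, but C3 bridges B4 and Pd5 from the start. The origin of both geometries and energies is a neural network potential named OrbMol v2.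

The forecaster, who saw only the drawing, read the start as a charge-separated ion pair held together internally, with cationic palladium and anionic boron, and judged that much of the reorganization was already done. What remained, in this view, was a shift of C3 from B4 onto Pd5 within a ring of four atoms, while boron relaxed from tetrahedral to planar. The thienyl group seemed a good migrating group, its electron-rich carbon next to sulfur and its pi cloud supporting the ipso carbon as it bridged, and this pointed to a modest barrier. The strained ring and the strong phosphine opposite the incoming carbon were taken to keep that barrier from being negligible, and the remote amide and piperidine arm to count for little. The forecaster called the step clearly downhill, as a strong palladium–carbon bond formed and the charge separation vanished, with the lost boron–carbon bond and the weak donor boric acid offsetting part of the gain. The saddle point was placed fairly early to central, with C3 already near bonding distance to Pd5 and its bond to B4 moderately stretched.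

Counting starts at the starting minimum, in gas-phase electronic energy. The calculation gave a 10.7 kcal/mol barrier. The barrier belongs to one initial conformer. For the barrier the guess came to 10.0 kcal/mol, 0.7 kcal/mol too low. The step ends 5.0 kcal/mol below its start, which leaves a barrier of 15.7 kcal/mol for the way back. For end minus start the forecast was -15.0 kcal/mol, 10.0 kcal/mol too low. The potential imitates ωB97M-V with def2-TZVPD. Pd5-C3 runs from 2.32 Å in the first minimum to 2.11 Å in the transition structure and to 2.04 Å in the second minimum. C3-B4 is 1.65 Å in the first minimum and 2.05 Å at the transition state. For the forming bond at the saddle point the guess stood at 2.24 Å, 0.13 Å too long, and the guess for the breaking bond at the saddle point, 1.86 Å, lay 0.19 Å too short. The total of the angles between the oxygens at B4 goes from 330° in the first minimum to 345° at the saddle point and to 360° in the second minimum. The angle C2-Pd5-C3 moves from 105° in the first minimum to 93° at the saddle point and to 86° in the second minimum. Pd5-O1 is 2.13 Å in the first minimum and 2.17 Å at the transition state. At the saddle point the four atoms on Pd5 pair off, C3 across from P6 and O1 across from C2. At the transition state the angle P6-Pd5-C3 is 174°, in the second minimum 170°. No further arrangement of the groups round palladium was computed.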